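`CC(C)Oc1cc[c:4]([N+:3]#[C-:6])cc1`

N3 sits on the ring carbon C4 and is joined to the terminal carbon C6 by a triple bond, with a formal plus on N3 and a formal minus on C6. An isopropoxy group stands para to C4 on the ring. The step as drawn is `CC(C)Oc1cc[c:4]([N+:3]#[C-:6])cc1>>CC(C)Oc1cc[c:4]([C:6]#[N:3])cc1`. C4-C6 forms and C4-N3 breaks, while the triple bond is drawn on both sides.

The step drawn here, read from left to right, is a rearrangement of an isocyanide to a nitrile.

What should the structures lead one to anticipate? The forecaster reasoned that C4 should bridge N3 and C6 at the transition state. It reasoned that spanning both atoms of the triple bond would demand a real climb. The forecaster expected the isopropoxy group to push electron density toward C4 and make the ring a slightly better migrating group. That effect should be small. The forecaster judged the nitrile to be the stabler side, since it has a normal carbon-carbon single bond to the ring and the isocyanide has a divalent, charge-separated terminal carbon. The isopropoxy group should stabilise the isocyanide slightly and trim the energy released.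

How high is the saddle point? Unless something else is named, an energy here is an electronic energy at ωB97M-V/def2-TZVP on geometries from B3LYP-D3(BJ)/def2-SVP in the gas phase, and a barrier is counted from the reactant at its lowest located minimum. The calculation gives a 36.8 kcal/mol barrier in electronic energy above the reactant at its lowest located minimum at ωB97M-V/def2-TZVP//B3LYP-D3(BJ)/def2-SVP in the gas phase. The blind forecast of 37.0 kcal/mol for the barrier in electronic energy above the reactant at its lowest located minimum at ωB97M-V/def2-TZVP//B3LYP-D3(BJ)/def2-SVP in the gas phase came out 0.2 kcal/mol too high, which counts as a hit.

Where do the two sides end up? The step comes with a reaction energy of -20.8 kcal/mol in electronic energy between the separate, relaxed molecules of the two sides at ωB97M-V/def2-TZVP//B3LYP-D3(BJ)/def2-SVP in the gas phase. The blind forecast of -24.0 kcal/mol for the reaction energy in electronic energy between the separate, relaxed molecules of the two sides at ωB97M-V/def2-TZVP//B3LYP-D3(BJ)/def2-SVP in the gas phase came out 3.2 kcal/mol too low.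

What does zero-point energy do to the climb? The saddle point stands at a 35.1 kcal/mol barrier in electronic energy with zero-point energy above the reactant at its lowest located minimum at ωB97M-V/def2-TZVP//B3LYP-D3(BJ)/def2-SVP in the gas phase.

What about heat content? For enthalpy the computed figure is a 35.0 kcal/mol barrier in enthalpy above the reactant at its lowest located minimum at ωB97M-V/def2-TZVP//B3LYP-D3(BJ)/def2-SVP in the gas phase.

The free energy of activation is the free-energy difference between the saddle point and the reactant, the quantity that enters a rate expression. With harmonic vibrations the calculation arrives at a 35.3 kcal/mol barrier in free energy (harmonic, 1 atm) above the reactant at its lowest located minimum at ωB97M-V/def2-TZVP//B3LYP-D3(BJ)/def2-SVP in the gas phase.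

Does the treatment of low modes matter? Grimme's treatment yields a 35.3 kcal/mol barrier in free energy (low modes after Grimme, 1 atm) above the reactant at its lowest located minimum at ωB97M-V/def2-TZVP//B3LYP-D3(BJ)/def2-SVP in the gas phase. Seen as shifts, going from electronic energy to free energy (harmonic, 1 atm) at B3LYP-D3(BJ)/def2-SVP in the gas phase lowers the barrier, counted from the reactant at its lowest located minimum, by 1.4 kcal/mol, while going from electronic energy to free energy (low modes after Grimme, 1 atm) at B3LYP-D3(BJ)/def2-SVP in the gas phase lowers the barrier, counted from the reactant at its lowest located minimum, by 1.5 kcal/mol.

The remaining question is the standard state. The harmonic treatment gives a 35.3 kcal/mol barrier in free energy (harmonic, 1 M) above the reactant at its lowest located minimum at ωB97M-V/def2-TZVP//B3LYP-D3(BJ)/def2-SVP in the gas phase, and the treatment of low modes after Grimme gives a 35.3 kcal/mol barrier in free energy (low modes after Grimme, 1 M) above the reactant at its lowest located minimum at ωB97M-V/def2-TZVP//B3LYP-D3(BJ)/def2-SVP in the gas phase.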